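`C=[CH:8][C:7](=[O:3])[C:6](O)=[C:4](N)N`

Question: for the shift of the vinyl carbon C8 from C7 to C4 in `C=[CH:8][C:7](=[O:3])[C:6](O)=[C:4](N)N`, how high is the barrier, how long are the two changing bonds at the transition state, and where on the path does that transition state lie?

The forecaster could see the two drawn structures, the list of bonds that change, the level of theory and the medium. It could see no energy, no distance and no bond order from the calculation.

The structures themselves say this. In the reactant, C8 is the inner carbon of a vinyl group and is bonded to the carbonyl carbon C7. C7 carries the oxygen O3 and is bonded to C6, which bears a hydroxyl group. C6 is joined to C4, and C4 bears two amino groups. In the product `C=[CH:8][C:4](N)(N)[C:6](O)=[C:7]=[O:3]`, C8 is attached to C4. The bond C4-C8 forms and the bond C7-C8 breaks. The bond C6-C4 drops to a single bond, and C6-C7 rises to a double bond. The reacting atoms C8, C7, C6 and C4 make up a ring of four atoms at the transition state.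

The forecaster reasoned that a migrating carbon bridging two centres in such a ring would have poor overlap with both, so the shift should be costly. It thought that the two amino groups on C4 would make that carbon reach toward the migrating carbon, and it expected this to take something off the cost. The forecaster judged that the product would give up the conjugation of the reactant and should therefore lie above it in energy. From that the forecaster inferred that the transition state should look like the product. The new bond was expected to be rather far along, and the old bond was expected to be considerably stretched and the slightly longer of the two.

Now the calculation. On the course of the reaction, the path runs in one stage. The saddle point has a single imaginary frequency of 581i cm-1, and its geometry shows C4-C8 at 1.97 Å and C7-C8 at 1.91 Å at the transition state. For reference, the calculation gives C7-C8 at 1.49 Å at the reactant end of the path and C4-C8 at 1.52 Å at the product end of the path. On the bonding measures, bond orders are Wiberg bond orders in the IAO basis and charges are IAO charges, at B3LYP-D3(BJ)/def2-SVP. At the saddle point the calculation gives a bond order of 0.47 for C4-C8 at the transition state and a bond order of 0.45 for C7-C8. As a measure of position, the two forming and breaking bonds have made 52% of their change in bond order on average.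

The energies need a convention: what follows is electronic energy at M06-2X/def2-TZVP on geometries from B3LYP-D3(BJ)/def2-SVP in the gas phase wherever nothing else is named, with each barrier counted from the minimum at the reactant end of the path. The calculation gives a barrier of 73.2 kcal/mol in electronic energy above the minimum at the reactant end of the path at M06-2X/def2-TZVP//B3LYP-D3(BJ)/def2-SVP in the gas phase. For the two ends of the path it gives a reaction energy of 28.6 kcal/mol in electronic energy between the minima at the two ends of the path at M06-2X/def2-TZVP//B3LYP-D3(BJ)/def2-SVP in the gas phase.

The verdicts follow item by item. On the barrier: the blind forecast of 42.0 kcal/mol for the barrier in electronic energy above the minimum at the reactant end of the path at M06-2X/def2-TZVP//B3LYP-D3(BJ)/def2-SVP in the gas phase came out 31.2 kcal/mol too low. On the forming bond: the blind forecast of 2.00 Å for C4-C8 at the transition state came out 0.03 Å too long, which counts as a hit. On the breaking bond: the forecast of 2.10 Å for C7-C8 came out 0.19 Å too long. On the place of the transition state along the path: the blind forecast that the transition state would be late does not hold: this is a central transition state.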